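Two new bonds have to be made in `CCC[N-:3]/[N+:4](C)=[N:6]/C.FC(F)(F)[C:9]#[CH:1]>>CCC[N:3]1[N:4](C)[N:6](C)[C:9](C(F)(F)F)=[CH:1]1`: N6-C9 and N3-C1. Does any bond have to break outright? None does. N6-N4 drops to a single bond, and the triple bond C9-C1 becomes a double bond.

Now read the atoms off the structures. The left partner, `CCC[N-:3]/[N+:4](C)=[N:6]/C`, is a chain of three nitrogens: N3 carries the propyl group and the negative formal charge, N4 carries a methyl group and the positive formal charge, and N6 carries the other methyl group. In the alkyne, `[CH:1]#[C:9]C(F)(F)F`, C9 bears the trifluoromethyl group and C1 bears a hydrogen. The two ends of the nitrogen chain bind the two alkyne carbons, N3 to C1 and N6 to C9. The product, `CCC[N:3]1[CH:1]=[C:9](C(F)(F)F)[N:6](C)[N:4]1C`, has a ring of five atoms, with C9-C1 as its double bond. The step drawn here, read from left to right, is a 1,3-dipolar cycloaddition of an azimine to an alkyne.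

At the saddle point the reacting atoms form a ring of five atoms. That saddle point and the minima on both sides were optimised at B3LYP-D3(BJ)/def2-SVP, and every other level here is a single point on those geometries. How high is the barrier? What is the reaction energy? And how far do these numbers differ from one level to another?

What follows is electronic energy at B3LYP-D3(BJ)/def2-SVP in the gas phase wherever nothing else is named, with each barrier counted from the separated molecules. The calculation gives a barrier in electronic energy above the separated molecules at B3LYP-D3(BJ)/def2-SVP in the gas phase that comes to 7.0 kcal/mol. For the whole step you have a reaction energy of -61.7 kcal/mol in electronic energy between the separate, relaxed molecules of the two sides at B3LYP-D3(BJ)/def2-SVP in the gas phase.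

Keep the geometries and take a different level. The saddle point now stands at a barrier in electronic energy above the separated molecules at M06-2X/6-31G(d)//B3LYP-D3(BJ)/def2-SVP in the gas phase that comes to 7.5 kcal/mol. The step as a whole comes with a reaction energy of -64.9 kcal/mol in electronic energy between the separate, relaxed molecules of the two sides at M06-2X/6-31G(d)//B3LYP-D3(BJ)/def2-SVP in the gas phase. And the shift? Going from B3LYP-D3(BJ)/def2-SVP to M06-2X/6-31G(d)//B3LYP-D3(BJ)/def2-SVP, in electronic energy in the gas phase, moves the barrier, counted from the separated molecules, by 0.5 kcal/mol, which counts as about the same.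

Next comes another level, again on the same structures. What do you get for the saddle point? You get a barrier in electronic energy above the separated molecules at ωB97X-D/def2-SVP//B3LYP-D3(BJ)/def2-SVP in the gas phase that comes to 9.7 kcal/mol. For the whole step there is a reaction energy of -68.2 kcal/mol in electronic energy between the separate, relaxed molecules of the two sides at ωB97X-D/def2-SVP//B3LYP-D3(BJ)/def2-SVP in the gas phase. Going from B3LYP-D3(BJ)/def2-SVP to ωB97X-D/def2-SVP//B3LYP-D3(BJ)/def2-SVP, in electronic energy in the gas phase, raises the barrier, counted from the separated molecules, by 2.7 kcal/mol.

The last level is again a single point on those structures. Here you find a barrier in electronic energy above the separated molecules at ωB97X-D/def2-TZVP//B3LYP-D3(BJ)/def2-SVP in the gas phase that comes to 14.7 kcal/mol. The step as a whole now carries a reaction energy of -59.2 kcal/mol in electronic energy between the separate, relaxed molecules of the two sides at ωB97X-D/def2-TZVP//B3LYP-D3(BJ)/def2-SVP in the gas phase. Going from B3LYP-D3(BJ)/def2-SVP to ωB97X-D/def2-TZVP//B3LYP-D3(BJ)/def2-SVP, in electronic energy in the gas phase, raises the barrier, counted from the separated molecules, by 7.7 kcal/mol.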